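Alkene `[CH2:7]=[CH:6]CC#N`: C6 carries the cyanomethyl group, and C7 is a bare methylene end. Peracid `N#Cc1cccc([C:3](=[O:1])[O:9][OH:2])c1`: O2 sits on O9 and carries H2, O9 sits on the carbonyl carbon C3, and O1 is the carbonyl oxygen on C3. The whole step as drawn: `N#CC[CH:6]=[CH2:7].N#Cc1cccc([C:3](=[O:1])[O:9][OH:2])c1>>N#CC[C@H:6]1[CH2:7][O:2]1.N#Cc1cccc([C:3]([OH:1])=[O:9])c1`. C7-O2 forms, C6-O2 forms, H2-O1 forms, O2-H2 breaks, O2-O9 breaks.

The other member swaps the cyanomethyl group for hydrogen, which leaves `[CH2:7]=[CH2:6]` with the same peracid. The change sits directly on C6, an atom that gets a new bond.

From the structures one would expect the alkene to act as the nucleophile toward the weak oxygen-oxygen bond. The forecaster reasoned that the saturated carbon on C6 would donate into the developing positive character at the alkene carbons. It reasoned that the cyano group one carbon further out would weaken that donation by pulling through the bonds. It thought the larger substrate would find more weak attractive contact with the peracid. The forecaster concluded that donation and contact would outweigh the withdrawal. It concluded that the cyanomethyl member should have the lower barrier, and it guessed a size for that gap.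

Unless something else is named, barriers are counted from the separated molecules and given in electronic energy, in the gas phase, at ωB97M-V/def2-TZVP//B3LYP-D3(BJ)/def2-SVP. The direction comes first. The blind forecast that the cyanomethyl member would have the lower barrier does not hold: the barrier in electronic energy above the separated molecules at ωB97M-V/def2-TZVP//B3LYP-D3(BJ)/def2-SVP in the gas phase for the cyanomethyl member, 25.0 kcal/mol, is higher than that for the hydrogen member, 23.4 kcal/mol. Member against member, the barrier in electronic energy above the separated molecules at ωB97M-V/def2-TZVP//B3LYP-D3(BJ)/def2-SVP in the gas phase of the cyanomethyl member lies 1.6 kcal/mol above that of the hydrogen member. On the size, the blind forecast of 1.5 kcal/mol for the gap by which the cyanomethyl member would lie below the other, both barriers taken in electronic energy above the separated molecules at ωB97M-V/def2-TZVP//B3LYP-D3(BJ)/def2-SVP in the gas phase, came out 3.1 kcal/mol too large.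

Bond progress needs its yardstick: by bond order is meant the Wiberg bond order in the IAO basis, at B3LYP-D3(BJ)/def2-SVP. Now the transition states, one bond at a time. The new group stands on C6. The bond to ask about next is C6-O2. C6-O2 at the transition state of the hydrogen member, 2.07 Å, is longer than that bond at the transition state of the cyanomethyl member, 2.00 Å. At the methylene end the bond is C7-O2. C7-O2 at the transition state of the cyanomethyl member, 2.12 Å, is longer than that bond at the transition state of the hydrogen member, 2.05 Å. Inside the cyanomethyl member, C7-O2 at the transition state of the cyanomethyl member, 2.12 Å, is longer than C6-O2, 2.00 Å, and at the transition state of the cyanomethyl member, C6-O2 and C7-O2 are about equally far along. In the hydrogen member, C7-O2 at the transition state of the hydrogen member, 2.05 Å, and C6-O2, 2.07 Å, are about the same, and C7-O2 and C6-O2 are about equally far along at the transition state of the hydrogen member.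

Then the hydrogen on its way from O2 to O1. H2-O1 at the transition state of the cyanomethyl member, 1.59 Å, is longer than O2-H2, 1.02 Å; H2-O1 at the transition state of the hydrogen member, 1.61 Å, is longer than O2-H2, 1.01 Å. Set against the new carbon-oxygen bonds, C6-O2 is further along than H2-O1 at the transition state of the cyanomethyl member, and C6-O2 is further along than H2-O1 at the transition state of the hydrogen member. Then O2-O9, set against O2-H2. At the transition state of the cyanomethyl member, O2-O9 is further along than O2-H2, and O2-O9 is further along than O2-H2 at the transition state of the hydrogen member.

Across the pair, the two members are about the same in the H2-O1 distance, the O2-H2 distance, the O2-O9 distance, the share of its change in bond order that C7-O2 has made, the share of its change in bond order that C6-O2 has made, the share of its change in bond order that H2-O1 has made, the share of its change in bond order that O2-H2 has made and the share of its change in bond order that O2-O9 has made, all at the transition state. For the place on the path, the transition state is early in both members. As for where the step ends, the reaction energy in electronic energy between the separate, relaxed molecules of the two sides at ωB97M-V/def2-TZVP//B3LYP-D3(BJ)/def2-SVP in the gas phase for the hydrogen member, -49.4 kcal/mol, is higher than that for the cyanomethyl member, -50.6 kcal/mol.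

Does the barrier go along with the C7-O2 distance at the transition state?

In this pair the lower barrier in electronic energy above the separated molecules at ωB97M-V/def2-TZVP//B3LYP-D3(BJ)/def2-SVP in the gas phase goes with the shorter C7-O2 distance at the transition state.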